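`CO[C:7](=O)[C:9]#[N:4]`

A: Start with the ring of three atoms at the saddle point: C7, C9 and N4. In `CO[C:7](=O)[C:9]#[N:4]` the cyano group hangs on the ester carbon C7 through C9. In `CO[C:7](=O)[N+:4]#[C-:9]` the same group hangs on C7 through N4.

B: So the cyano group turns round on one carbon. Which bonds change as drawn?

A: Two. C7-N4 forms and C7-C9 breaks. The methoxy group and the carbonyl oxygen stay on C7 throughout, and nothing leaves the molecule.

B: The product is drawn with a positive formal charge on N4 and a negative one on C9, while the reactant is drawn with no formal charges. How high is the saddle point, and how does the number move when the level changes?

A: A convention comes ahead of any energy: unless something else is named, an energy here is an electronic energy at B3LYP-D3(BJ)/def2-SVP in the gas phase, and a barrier is counted from the minimum at the reactant end of the path. The saddle point and the minima on both sides were optimised at B3LYP-D3(BJ)/def2-SVP, and every other level is a single point on those geometries.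

B: Then begin with the geometry's own level.

A: For the climb the calculation gives a 47.9 kcal/mol barrier in electronic energy above the minimum at the reactant end of the path at B3LYP-D3(BJ)/def2-SVP in the gas phase. Between the two ends it gives a 12.7 kcal/mol reaction energy in electronic energy between the minima at the two ends of the path at B3LYP-D3(BJ)/def2-SVP in the gas phase.

B: Next in the order of names is the same level with the dispersion term left out. What does it give?

A: There the calculation gives a 48.1 kcal/mol barrier in electronic energy above the minimum at the reactant end of the path at B3LYP/def2-SVP//B3LYP-D3(BJ)/def2-SVP in the gas phase. As for the shift, going from B3LYP-D3(BJ)/def2-SVP to B3LYP/def2-SVP//B3LYP-D3(BJ)/def2-SVP, in electronic energy in the gas phase, moves the barrier, counted from the minimum at the reactant end of the path, by 0.2 kcal/mol, which counts as about the same.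

B: And the reaction energy there?

A: The calculation gives a 13.0 kcal/mol reaction energy in electronic energy between the minima at the two ends of the path at B3LYP/def2-SVP//B3LYP-D3(BJ)/def2-SVP in the gas phase.

B: That leaves the third level, again on the same geometries. What does the climb come to there?

A: The calculation gives a 43.1 kcal/mol barrier in electronic energy above the minimum at the reactant end of the path at ωB97M-V/def2-TZVP//B3LYP-D3(BJ)/def2-SVP in the gas phase. For the two ends it gives a 12.6 kcal/mol reaction energy in electronic energy between the minima at the two ends of the path at ωB97M-V/def2-TZVP//B3LYP-D3(BJ)/def2-SVP in the gas phase.

B: And the shift of the barrier against the geometry's own level?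

A: By the calculation, going from B3LYP-D3(BJ)/def2-SVP to ωB97M-V/def2-TZVP//B3LYP-D3(BJ)/def2-SVP, in electronic energy in the gas phase, lowers the barrier, counted from the minimum at the reactant end of the path, by 4.8 kcal/mol.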